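Start with the molecule as drawn. The reactant `[H]/N=[C:1](\[CH:2]=[CH:4]\N)[N:7](C)C` is an open chain. C1 carries an imine nitrogen and the dimethylamino nitrogen N7, and it is joined to C2. C2 is drawn with a double bond to C4, and C4 bears a primary amino group. The product `[H]/N=[C:1]1\[CH-:2][C@@H:4](N)[N+:7]1(C)C` is a ring of four atoms: C1, C2, C4 and N7. To get there, N7 has to reach round to C4, and N7-C4 forms. That is the one new bond, and nothing is cut. In the drawing C2-C4 drops to a single bond. N7 now holds four substituents and carries a formal positive charge, while C2 is written as a carbanion. C4 becomes a stereocentre. At the transition state the reacting atoms form a ring of four atoms as well.

How high is the barrier for closing such a ring, and what can be said before this molecule itself is calculated? One way is to look at related reactions whose barriers are already in hand.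

What makes these reactions one class: N7-C4 forms, and C2-C4 and C1-C2 change their bond order; one reactant molecule; the RGD1 data set, computed anew at B3LYP-D3(BJ)/def2-SVP. Nothing else is shared by rule. The numbers of the class are counted over 33 of the reactions of this class from the RGD1 data set that we have computed anew, drawn by lot, each with a path of our own that joins its two ends.

A word on conventions is due now: energies are given in electronic energy at ωB97M-V/def2-TZVP//B3LYP-D3(BJ)/def2-SVP in the gas phase, unless something else is named, and a barrier is counted from the minimum at the reactant end of the path. Over that set the calculations give a median barrier of the class of 62.9 kcal/mol in electronic energy above the minimum at the reactant end of the path. Toward the top of the spread stands a 90th-percentile barrier of the class of 87.7 kcal/mol. The products of the set are costly too, with a median reaction energy of the class of 52.7 kcal/mol in electronic energy.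

What does the card say for the present molecule? Here the class card's estimate of 64.0 kcal/mol for the barrier in electronic energy above the minimum at the reactant end of the path at ωB97M-V/def2-TZVP//B3LYP-D3(BJ)/def2-SVP in the gas phase, made without this reaction, came out 22.9 kcal/mol too high. How good is this way of estimating over the set itself? The test on the set's own barriers yields a mean absolute error of 12.5 kcal/mol for the card's own estimate of the barrier in electronic energy (the median of the other members), each member left out in turn. In the same test, for 9% of the members the left-out estimate lies within two kcal/mol of the calculated barrier.

Now to the molecule's own numbers. The path from the open chain to the ring has a 41.1 kcal/mol barrier in electronic energy above the minimum at the reactant end of the path at ωB97M-V/def2-TZVP//B3LYP-D3(BJ)/def2-SVP in the gas phase. The charged ring at its end lies at a reaction energy of 37.4 kcal/mol in electronic energy between the minima at the two ends of the path at ωB97M-V/def2-TZVP//B3LYP-D3(BJ)/def2-SVP in the gas phase. Where on the way does the top of the path lie? According to the calculation, the saddle point is late.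

That leaves the geometry of the new bond. How close does N7 come to C4 at the top? The set shows a median N7-C4 length of 1.84 Å at the transition states of the class, and at its short end a 10th-percentile N7-C4 length of 1.74 Å. For this ring closure, the class card's estimate of 1.84 Å for N7-C4 at the transition state, made without this reaction, came out 0.06 Å too short. The optimised saddle point of this reaction has N7-C4 at 1.90 Å at the transition state.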